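`O=S(=O)(/N=c1\sc(c(n1C)C)C(C)(C)C)c1c(OC[CH:8]=[CH2:1])[c:3]cc(c1)Cl`

A: How far apart are C3 and C8 at the transition state, and how high is the barrier there?

B: Draw the step for me.

A: Here it is: `O=S(=O)(/N=c1\sc(c(n1C)C)C(C)(C)C)c1c(OC[CH:8]=[CH2:1])[c:3]cc(c1)Cl>>c1c(Cl)cc(S(/N=c2/n(C)c(C)c(C(C)(C)C)s2)(=O)=O)c2[c:3]1[C@@H:8]([CH2:1])CO2`

A: In kind, the step is a five-membered ring closure by an aryl radical on an allyl group.

B: Which bonds change?

A: C8-C3 forms. C1-C8 drops to a single bond. In the product, C1 stands outside the new ring as a methylene end that carries the radical.

B: What stands beside the reacting atoms?

A: C3 carries the radical and bears no hydrogen. One aromatic neighbour of C3 bears the oxygen of the allyl group, and the carbon beyond that one bears the sulfonyl group. Chlorine stands two ring bonds from C3 on the other side. C8 bears one hydrogen and is joined to C1 and to the methylene group on oxygen.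

B: So how far has each bond changed at the transition state? And do those neighbours alter the height of the barrier? Start with the geometry.

A: The computed structure shows a C8-C3 length of 2.32 Å at the transition state, beside C1-C8 at 1.34 Å at the saddle point.

B: What are the lengths on either side of it?

A: The calculation places C1-C8 measuring 1.32 Å in the path's first minimum. Beside that stand C1-C8 measuring 1.48 Å at the path's product end and C8-C3 measuring 1.52 Å at the end of the path.

B: Now the energies.

A: For these, the zero is the starting minimum, in gas-phase electronic energy. Both geometries and energies are those of a neural network potential, OrbMol v2. The climb comes out as a barrier that comes to 2.6 kcal/mol. The path began from one starting conformer.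

B: And the energy of the whole step?

A: For the step as drawn, the calculation arrives at a -34.4 kcal/mol reaction energy from the first minimum to the last. The potential imitates ωB97M-V/def2-TZVPD.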